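`C[S:9]C(F)(F)F.N#Cc1cccc([C:8](=[O:7])[O:1][OH:2])c1`

Sulfur S9 carries two groups, a methyl group and a trifluoromethyl group. The other reactant holds a peroxy acid group on a six-membered benzene ring: the carbonyl carbon C8 bears O7 as its double-bonded oxygen and O1 as its single-bonded one, O1 is joined to O2, and O2 bears the hydrogen H2. A cyano group stands on the same ring, meta to C8. The step as drawn is `C[S:9]C(F)(F)F.N#Cc1cccc([C:8](=[O:7])[O:1][OH:2])c1>>C[S@:9](C(F)(F)F)=[O:2].N#Cc1cccc([C:8]([OH:7])=[O:1])c1`. As drawn, from left to right, this step is an oxidation of a sulfide or thiophene at sulfur by a peracid.

Reading the two sides against each other, S9-O2 forms, H2-O7 forms, O2-H2 breaks and O2-O1 breaks. C8-O7 drops to a single bond and O1-C8 rises to a double bond, so O1 is the carbonyl oxygen on the product side, and the former H2 sits on O7 there.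

The saddle point of this step and the minima on both sides were optimised at B3LYP-D3(BJ)/def2-SVP in the gas phase; each other level named below is a single point on those geometries. What does a change of level do to the barrier of this one saddle point? And what does it do to the reaction energy? Barriers are counted from the separated molecules; unless something else is named they are given in electronic energy, in the gas phase, at B3LYP-D3(BJ)/def2-SVP.

The shifts come one functional at a time, beginning with the functional of the geometry's own level. Here, set against B3LYP-D3(BJ)/def2-SVP, B3LYP/6-31G(d)//B3LYP-D3(BJ)/def2-SVP raises the barrier, counted from the separated molecules, by 2.9 kcal/mol, both in electronic energy in the gas phase (this shift includes the effect of dropping the dispersion correction). Next comes the dispersion term: at B3LYP-D3(BJ)/def2-SVP, in electronic energy, the D3(BJ) dispersion term lowers the barrier, counted from the separated molecules, by 3.4 kcal/mol. A change of basis set is the remaining case for this functional: set against B3LYP-D3(BJ)/def2-SVP, B3LYP-D3(BJ)/def2-TZVP//B3LYP-D3(BJ)/def2-SVP moves the barrier, counted from the separated molecules, by 0.2 kcal/mol, which counts as about the same, both in electronic energy in the gas phase.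

Two levels with other functionals remain. For the first of them, set against B3LYP-D3(BJ)/def2-SVP, ωB97M-V/def2-TZVP//B3LYP-D3(BJ)/def2-SVP raises the barrier, counted from the separated molecules, by 9.9 kcal/mol, both in electronic energy in the gas phase. For the second, set against B3LYP-D3(BJ)/def2-SVP, ωB97X-D/6-311+G(d,p)//B3LYP-D3(BJ)/def2-SVP raises the barrier, counted from the separated molecules, by 8.6 kcal/mol, both in electronic energy in the gas phase.

For the barriers themselves, taken in that sequence of levels, the barrier in electronic energy above the separated molecules in the gas phase, always with the saddle point and the minima on both sides as optimised at B3LYP-D3(BJ)/def2-SVP, comes to 10.0 kcal/mol at B3LYP-D3(BJ)/def2-SVP, 12.9 kcal/mol at B3LYP/6-31G(d), 13.5 kcal/mol at B3LYP/def2-SVP, 9.9 kcal/mol at B3LYP-D3(BJ)/def2-TZVP, 20.0 kcal/mol at ωB97M-V/def2-TZVP and 18.6 kcal/mol at ωB97X-D/6-311+G(d,p).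

The two sides of the step can be set against each other on the same footing. The calculation assigns the step a -25.1 kcal/mol reaction energy in electronic energy between the separate, relaxed molecules of the two sides at B3LYP-D3(BJ)/def2-SVP in the gas phase. Next stand a -26.2 kcal/mol reaction energy in electronic energy between the separate, relaxed molecules of the two sides at B3LYP/6-31G(d)//B3LYP-D3(BJ)/def2-SVP in the gas phase and a -24.4 kcal/mol reaction energy in electronic energy between the separate, relaxed molecules of the two sides at B3LYP/def2-SVP//B3LYP-D3(BJ)/def2-SVP in the gas phase. Then come a -40.1 kcal/mol reaction energy in electronic energy between the separate, relaxed molecules of the two sides at B3LYP-D3(BJ)/def2-TZVP//B3LYP-D3(BJ)/def2-SVP in the gas phase and a -39.0 kcal/mol reaction energy in electronic energy between the separate, relaxed molecules of the two sides at ωB97M-V/def2-TZVP//B3LYP-D3(BJ)/def2-SVP in the gas phase. The series closes with a -28.9 kcal/mol reaction energy in electronic energy between the separate, relaxed molecules of the two sides at ωB97X-D/6-311+G(d,p)//B3LYP-D3(BJ)/def2-SVP in the gas phase.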